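A: If I keep the same geometries and only swap the level of theory, how much does a computed barrier change?

B: Let us take one case and begin with the drawing. In `Fc1ccccc1[C:5]#[N+:8][S-:7]`, C5 carries a benzene ring with a fluorine on the ring carbon next to the point of attachment. C5 is triple-bonded to N8, which bears the positive charge, and N8 is joined to S7, which bears the negative charge. In `[CH:3]#[C:6]C1CC1`, the triple bond runs from C6, which carries a cyclopropyl group, to the terminal carbon C3, which carries a hydrogen. With the atoms labelled, the step is `Fc1ccccc1[C:5]#[N+:8][S-:7].C1CC1[C:6]#[CH:3]>>Fc1ccccc1-[c:5]1[n:8][s:7][cH:3][c:6]1C1CC1`. Two bonds form: C5-C6 and S7-C3. The product has a five-membered ring, with the fluorinated benzene ring on C5, the cyclopropyl group on C6 and the hydrogen on C3. C5-N8 and C6-C3, both triple bonds on the left, are ring bonds on the right.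

The step drawn here, read from left to right, is a 1,3-dipolar cycloaddition of a nitrile sulfide to an alkyne.

How high is the barrier to this step at the level of the geometries, and how far does the number differ at the other levels? The saddle point and the minima on both sides were optimised at B3LYP-D3(BJ)/def2-SVP in the gas phase, and every other level is a single point on those geometries. For what comes next, the level is B3LYP-D3(BJ)/def2-SVP in the gas phase and the energies are given in electronic energy, unless something else is named; a barrier is counted from the separated molecules.

Take the differences before the barriers. Begin with the pair of levels whose names differ in the basis set: in electronic energy in the gas phase, the change from B3LYP-D3(BJ)/def2-SVP to B3LYP/6-31G(d)//B3LYP-D3(BJ)/def2-SVP raises the barrier, counted from the separated molecules, by 9.6 kcal/mol (this shift includes the effect of dropping the dispersion correction). For the second of that pair, in electronic energy in the gas phase, the change from B3LYP-D3(BJ)/def2-SVP to B3LYP/def2-SVP//B3LYP-D3(BJ)/def2-SVP raises the barrier, counted from the separated molecules, by 9.7 kcal/mol. Three levels remain, and we can take them one at a time. Next in line, in electronic energy in the gas phase, the change from B3LYP-D3(BJ)/def2-SVP to M06-2X/def2-TZVP//B3LYP-D3(BJ)/def2-SVP raises the barrier, counted from the separated molecules, by 6.1 kcal/mol. Then, in electronic energy in the gas phase, the change from B3LYP-D3(BJ)/def2-SVP to PBE0-D3(BJ)/def2-TZVP//B3LYP-D3(BJ)/def2-SVP raises the barrier, counted from the separated molecules, by 2.0 kcal/mol. For the last of the three, in electronic energy in the gas phase, the change from B3LYP-D3(BJ)/def2-SVP to ωB97X-D/6-311+G(d,p)//B3LYP-D3(BJ)/def2-SVP raises the barrier, counted from the separated molecules, by 5.3 kcal/mol.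

Where do the barriers themselves stand, in that same order of levels? On the geometries optimised at B3LYP-D3(BJ)/def2-SVP, the saddle point's and those of the minima on both sides, the barrier in electronic energy above the separated molecules in the gas phase comes to 7.7 kcal/mol at B3LYP-D3(BJ)/def2-SVP, 17.3 kcal/mol at B3LYP/6-31G(d), 17.4 kcal/mol at B3LYP/def2-SVP, 13.9 kcal/mol at M06-2X/def2-TZVP, 9.7 kcal/mol at PBE0-D3(BJ)/def2-TZVP and 13.0 kcal/mol at ωB97X-D/6-311+G(d,p).

Now the other end of the path, the product set against the two starting molecules. At the level of the geometries, the calculation arrives at a -78.4 kcal/mol reaction energy in electronic energy between the separate, relaxed molecules of the two sides at B3LYP-D3(BJ)/def2-SVP in the gas phase. The pair of levels that differ in the basis set carry a -70.0 kcal/mol reaction energy in electronic energy between the separate, relaxed molecules of the two sides at B3LYP/6-31G(d)//B3LYP-D3(BJ)/def2-SVP in the gas phase and a -68.7 kcal/mol reaction energy in electronic energy between the separate, relaxed molecules of the two sides at B3LYP/def2-SVP//B3LYP-D3(BJ)/def2-SVP in the gas phase. The remaining three levels carry a -78.8 kcal/mol reaction energy in electronic energy between the separate, relaxed molecules of the two sides at M06-2X/def2-TZVP//B3LYP-D3(BJ)/def2-SVP in the gas phase, a -87.6 kcal/mol reaction energy in electronic energy between the separate, relaxed molecules of the two sides at PBE0-D3(BJ)/def2-TZVP//B3LYP-D3(BJ)/def2-SVP in the gas phase and a -81.9 kcal/mol reaction energy in electronic energy between the separate, relaxed molecules of the two sides at ωB97X-D/6-311+G(d,p)//B3LYP-D3(BJ)/def2-SVP in the gas phase.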